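Two bonds have to be made in `C[C:1]#[N+:3][CH2-:7].C[C:4]#[C:8]c1cccc(Cl)c1>>C[C:1]1=[N:3][CH2:7][C:8](c2cccc(Cl)c2)=[C:4]1C`: C1-C4 and C7-C8. Nothing is drawn as breaking. Where do the four atoms come from? `C[C:1]#[N+:3][CH2-:7]` brings C1 and C7, joined through N3, and `C[C:4]#[C:8]c1cccc(Cl)c1` brings C4 and C8, joined by a triple bond. Close both new bonds and you have the five-membered ring of `CC1=NCC(c2cccc(Cl)c2)=C1C`.

Now the one change. The 3-chlorophenyl group gives way to a pentafluorophenyl group, in `C[C:4]#[C:8]c1c(F)c(F)c(F)c(F)c1F`, and everything else stays as it was. Where does that group sit? Directly on C8, an atom that takes on a new bond. C4, the atom next door, carries the methyl group and takes on the other new bond. So you have three questions in front of you. How does the barrier respond to the swap? What happens at C7-C8, the bond on the changed carbon? And what happens at C1-C4, one atom further off?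

Take the barrier. What follows is electronic energy at ωB97M-V/def2-TZVP on geometries from B3LYP-D3(BJ)/def2-SVP in the gas phase wherever nothing else is named, with each barrier counted from the complex of the two partners. From the pentafluorophenyl member to the 3-chlorophenyl member the barrier in electronic energy above the complex of the two partners at ωB97M-V/def2-TZVP//B3LYP-D3(BJ)/def2-SVP in the gas phase goes up by 1.7 kcal/mol, from 11.0 kcal/mol to 12.7 kcal/mol.

Now stand at each transition state. Begin with C7-C8, the bond on the changed carbon: C7-C8 at the transition state of the pentafluorophenyl member, 2.64 Å, is longer than that bond at the transition state of the 3-chlorophenyl member, 2.60 Å. Set that bond beside C1-C4 within each member. C7-C8 at the transition state of the pentafluorophenyl member, 2.64 Å, is longer than C1-C4, 2.34 Å, and C7-C8 at the transition state of the 3-chlorophenyl member, 2.60 Å, is longer than C1-C4, 2.35 Å.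

How far has each bond come? Bond orders are Wiberg bond orders in the IAO basis, at B3LYP-D3(BJ)/def2-SVP. Compared across the pair, the two members are about the same in the C1-C4 distance, the share of its change in bond order that C1-C4 has made and the share of its change in bond order that C7-C8 has made, all at the transition state. And where on the path do these saddle points stand? The transition state is early in both members.

Where does the step end? The reaction energy in electronic energy between the minima at the two ends of the path at ωB97M-V/def2-TZVP//B3LYP-D3(BJ)/def2-SVP in the gas phase for the 3-chlorophenyl member, -91.5 kcal/mol, is higher than that for the pentafluorophenyl member, -92.6 kcal/mol.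

Finally, look at the barriers from the method behind the geometries. The calculation gives a barrier of 10.9 kcal/mol in electronic energy above the complex of the two partners at B3LYP-D3(BJ)/def2-SVP in the gas phase for the 3-chlorophenyl member. Beside it stands a barrier of 9.7 kcal/mol in electronic energy above the complex of the two partners at B3LYP-D3(BJ)/def2-SVP in the gas phase for the pentafluorophenyl member.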